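`C[C:6](Cl)=[CH2:1].N#Cc1cccc([C:2](=[O:5])[O:4][OH:8])c1>>C[C@:6]1(Cl)[CH2:1][O:8]1.N#Cc1cccc([C:2]([OH:5])=[O:4])c1`

`C[C:6](C(F)(F)F)=[CH2:1].N#Cc1cccc([C:2](=[O:5])[O:4][OH:8])c1>>C[C@:6]1(C(F)(F)F)[CH2:1][O:8]1.N#Cc1cccc([C:2]([OH:5])=[O:4])c1`

As drawn, from left to right, either reaction is an epoxidation of an alkene by a peracid (the Prilezhaev reaction).

One change separates the two structures: the group on C6 is a chlorine atom in the chloro member and a trifluoromethyl group in the trifluoromethyl member. That group stands directly on a reacting atom: C6 is one of the two alkene carbons, and C6-O8 forms in the reaction. In each alkene, C6 also carries a methyl group and is double-bonded to C1, a methylene end.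

The oxidant is identical in both members: a benzene ring with a cyano group and, meta to it, the peracid group. In that group C2 carries the carbonyl oxygen O5 and the chain O4, O8, H8.

Bonds, once for both members: C1-O8 and C6-O8 form, so O8 ends up bridging the two alkene carbons. H8-O5 forms, and O8-H8 and O8-O4 break. C1-C6 drops to a single bond, C2-O5 drops to a single bond, and O4-C2 rises to a double bond.

Each member gives an epoxide and a carboxylic acid. The epoxide is a three-membered ring of two carbons and one oxygen, and one of its ring carbons carries the methyl group and the varied group. The acid keeps the ring with its cyano group; O4 is now the carbonyl oxygen on C2, and O5 carries the former H8.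

The kind of energy and the medium stay the same throughout: electronic energy, in the gas phase; each structure is the one optimised at B3LYP-D3(BJ)/def2-SVP, whatever the level of its energy; which barrier is the lower is said only for gaps over 1.0 kcal/mol; for either member a barrier is the height above the separated molecules.

For the chloro member the barrier at M06-2X/def2-TZVP is 27.0 kcal/mol, for the trifluoromethyl member it is 28.9 kcal/mol, a gap of 1.9 kcal/mol with the chloro member as the lower.

The barriers at ωB97M-V/def2-TZVP are 23.2 kcal/mol for the chloro member and 24.3 kcal/mol for the trifluoromethyl member; the gap is 1.1 kcal/mol, and the lower barrier is the chloro member's.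

The change from M06-2X/def2-TZVP to ωB97M-V/def2-TZVP moves the chloro member's barrier by -3.8 kcal/mol and the trifluoromethyl member's by -4.6 kcal/mol; the gap, the trifluoromethyl member's barrier less the chloro member's, goes from +1.9 kcal/mol to +1.1 kcal/mol: a move of 0.8 kcal/mol.

Taking the counted pairs of the class together, 570 pairs of 412 reactions, the median size of a barrier's move is 4.1 kcal/mol, that of a gap's move 0.2 kcal/mol; 0.5 kcal/mol or less holds for eight of ten gaps; 443 of the pairs have a gap that is called at M06-2X/def2-TZVP: at ωB97M-V/def2-TZVP the order is kept in 422 of these, turned round in none and too close to call in 21; this pair is among those counted.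

Should a further pair of this class come up, carry the gap over from M06-2X/def2-TZVP to ωB97M-V/def2-TZVP unchanged and allow 0.5 kcal/mol, which covers eight cases of ten; the barriers themselves move at least twice as far: 4.1 kcal/mol in the median against 0.2 kcal/mol; none of these numbers says how accurate either level is.

For this pair the gap's move is 0.8 kcal/mol: beyond the 0.5 kcal/mol of eight in ten; and the order stands: the lower barrier is the chloro member's at M06-2X/def2-TZVP and at ωB97M-V/def2-TZVP.

How often such an estimate holds was counted on some computed cases of the class; for further cases it may hold less often.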